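`C/[N+:8]([O-:6])=[CH:7]/c1ccc(F)cc1.[CH:9]#[CH:2]`

The carbon C7 carries a hydrogen and a para-fluorophenyl ring, N8 carries a methyl group and is bonded to O6, and the alkyne carbons C2 and C9 carry one hydrogen each: `C/[N+:8]([O-:6])=[CH:7]/c1ccc(F)cc1.[CH:9]#[CH:2]>>C[N:8]1[O:6][CH:2]=[CH:9][C@H:7]1c1ccc(F)cc1`. The step drawn here, read from left to right, is a 1,3-dipolar cycloaddition of a nitrone to an alkyne. Two bonds form, C7-C9 and O6-C2, and C7-N8 drops to a single bond. C9-C2 is drawn triple on the left and double on the right. The product as drawn has a five-membered ring of C7, N8, O6, C2 and C9.

The forecaster reasoned that the alkyne bore neither a donor nor an acceptor group, so that no strong frontier-orbital match should arise. The barrier should then depend mainly on the distortion needed to bend the linear alkyne and pyramidalise C7. The aryl ring on C7 would lose its conjugation with the nitrone in the transition state, and that loss should add to the barrier. The forecaster reasoned that the low polarisability of the unsubstituted alkyne would raise the barrier as well. For the overall energy, the forecaster reasoned that pi bonds would be traded for sigma bonds, and it expected the change from alkyne to alkene to be especially favourable. Against that, the nitrone should give up its charge-separated stabilisation and its aryl conjugation.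

The level is ωB97M-V/def2-TZVP//B3LYP-D3(BJ)/def2-SVP in the gas phase and the energies are given in electronic energy, unless something else is named; a barrier is counted from the separated molecules. The calculation gives a 15.8 kcal/mol barrier in electronic energy above the separated molecules at ωB97M-V/def2-TZVP//B3LYP-D3(BJ)/def2-SVP in the gas phase. The blind forecast of 17.0 kcal/mol for the barrier in electronic energy above the separated molecules at ωB97M-V/def2-TZVP//B3LYP-D3(BJ)/def2-SVP in the gas phase lies 1.2 kcal/mol over the calculated value and counts as a hit.

The level of theory is the next variable. The barrier in electronic energy above the separated molecules in the gas phase, always with the saddle point and the minima on both sides as optimised at B3LYP-D3(BJ)/def2-SVP, comes to 11.8 kcal/mol at B3LYP-D3(BJ)/def2-SVP, 16.2 kcal/mol at B3LYP-D3(BJ)/def2-TZVP, 15.8 kcal/mol at M06-2X/6-311+G(d,p), 17.1 kcal/mol at ωB97X-D/6-311+G(d,p) and 15.8 kcal/mol at ωB97M-V/def2-TZVP. Three of these levels can be set against the level of the geometry. In electronic energy in the gas phase, the change from B3LYP-D3(BJ)/def2-SVP to B3LYP-D3(BJ)/def2-TZVP//B3LYP-D3(BJ)/def2-SVP raises the barrier, counted from the separated molecules, by 4.4 kcal/mol. Likewise, in electronic energy in the gas phase, the change from B3LYP-D3(BJ)/def2-SVP to M06-2X/6-311+G(d,p)//B3LYP-D3(BJ)/def2-SVP raises the barrier, counted from the separated molecules, by 4.0 kcal/mol. For the last of the three, in electronic energy in the gas phase, the change from B3LYP-D3(BJ)/def2-SVP to ωB97X-D/6-311+G(d,p)//B3LYP-D3(BJ)/def2-SVP raises the barrier, counted from the separated molecules, by 5.3 kcal/mol.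

The step leads on to the ring. The path ends with a reaction energy of -41.3 kcal/mol in electronic energy between the minima at the two ends of the path at ωB97M-V/def2-TZVP//B3LYP-D3(BJ)/def2-SVP in the gas phase. The same path carries a reaction energy of -37.6 kcal/mol in electronic energy between the minima at the two ends of the path at B3LYP-D3(BJ)/def2-SVP in the gas phase. The step also has a reaction energy of -46.6 kcal/mol in electronic energy between the separate, relaxed molecules of the two sides at ωB97M-V/def2-TZVP//B3LYP-D3(BJ)/def2-SVP in the gas phase. The blind forecast of -40.0 kcal/mol for the reaction energy in electronic energy between the separate, relaxed molecules of the two sides at ωB97M-V/def2-TZVP//B3LYP-D3(BJ)/def2-SVP in the gas phase lies 6.6 kcal/mol over the calculated value.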